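`FC(F)(F)Oc1c[cH:2][cH:4][cH:1][c:5]1[O:8][CH2:10][CH:7]=[CH2:3]>>FC(F)(F)OC1=C[CH:2]=[CH:4][C@@H:1]([CH2:3][CH:7]=[CH2:10])[C:5]1=[O:8]`

`COC[c:6]1[c:5]([O:8][CH2:10][CH:7]=[CH2:3])[cH:1][cH:4][cH:2][cH:9]1>>COC[C:6]1=[CH:9][CH:2]=[CH:4][C@@H:1]([CH2:3][CH:7]=[CH2:10])[C:5]1=[O:8]`

One class holds both reactions shown: taken from left to right as drawn, either one is a Claisen-type [3,3]-sigmatropic rearrangement of an allyl vinyl or allyl aryl ether, sulfide or amine.

One group separates the two structures: the trifluoromethoxy member carries a trifluoromethoxy group, joined to the ring through its oxygen, where the methoxymethyl member carries a methoxymethyl group, joined to the ring through its methylene carbon. On the left-hand side of each reaction stands an ether: C5 of a benzene ring bears O8, and O8 bears the allyl chain of C10, C7 and C3, with a double bond between C7 and C3. On the right-hand side stands a ketone in a six-membered ring with two carbon-carbon double bonds in that ring: C5 is the carbonyl carbon, and C1, a ring carbon with one hydrogen, carries the allyl chain through C3. The right-hand side has the new bond C1-C3, and O8-C10 is gone. C5-O8, C10-C7 and C4-C2 are double bonds on that side; C7-C3, C1-C5 and C1-C4 are single bonds. In the methoxymethyl member, where the labels extend to the ring carbons C6 and C9, C5-C6 and C2-C9 are single bonds on the right-hand side too. On both sides the changed group stands on the ring carbon next to C5, two ring bonds from C1; this carbon is C6 in the methoxymethyl member. On the right-hand side that carbon is part of a ring double bond and is joined to the carbonyl carbon.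

A reaction energy is, for both members, the difference between the reactant and the product, each at its lowest located minimum, left-hand side subtracted from right-hand side; a difference of 1.0 kcal/mol or less is too close to call; above that, the lower reaction energy is the more negative or less positive one; the four numbers rest on the structures optimised at B3LYP-D3(BJ)/def2-SVP, on which the harmonic frequencies are computed at the same level; what is compared throughout is the reaction energy at B3LYP-D3(BJ)/def2-SVP in the gas phase; the conditions behind a free energy are an ideal gas at 1 atm for each molecule, and 298.15 K.

In electronic energy the reaction energy of the trifluoromethoxy member is 12.9 kcal/mol and that of the methoxymethyl member 8.9 kcal/mol: the methoxymethyl member is lower in reaction energy by 4.0 kcal/mol.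

For the reaction energy in free energy the calculation returns 12.7 kcal/mol for the trifluoromethoxy member and 7.7 kcal/mol for the methoxymethyl member; the difference comes to 5.0 kcal/mol, and the lower value belongs to the methoxymethyl member.

The methoxymethyl member's reaction energy less the trifluoromethoxy member's equals the energy of an exchange on paper, in which the methoxymethyl member's reaction runs forwards and the trifluoromethoxy member's backwards.

From electronic energy to free energy, -0.2 kcal/mol is the shift of the trifluoromethoxy member's reaction energy and -1.2 kcal/mol that of the methoxymethyl member's; the difference reads -4.0 kcal/mol in electronic energy and -5.0 kcal/mol in free energy and so changes by 1.0 kcal/mol.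

Within the class (1,477 counted pairs from 1,515 reactions), the median shift of a reaction energy is 0.7 kcal/mol in size, the median change of a difference 0.6 kcal/mol; eight in ten differences change by 1.2 kcal/mol or less; a lower member can be named in electronic energy in 1,083 pairs: in free energy the same member is lower in 939, the other in none, and the call is too close in 144; this pair is part of that count.

If a further pair from the class is to be judged, estimate the difference in free energy by the one in electronic energy; eight times out of ten the two lie within 1.2 kcal/mol; in 939 of the 1,083 ranked pairs the lower member stays the same; one reaction energy alone shifts by 0.7 kcal/mol in the median, more than the 0.6 kcal/mol of a difference but short of double; whether the harmonic treatment is right in itself, these counts do not say.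

The rule, applied to this pair, misses by 1.0 kcal/mol, within the 1.2 kcal/mol allowed; in electronic energy as in free energy, the lower reaction energy belongs to the methoxymethyl member.

How often such an estimate holds was counted on some computed cases of the class; for further cases it may hold less often.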